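Reactant first, `C[C@@:5]1(c2ccc(Cl)cc2)[CH:6]=[CH:3][CH2:2][S:7]1(=O)=O`. C5 carries a methyl group and a para-chlorophenyl group and is bonded to S7, which holds two oxygens. On the other side of S7 sits C2, a plain methylene, and the double bond C6-C3 links these two ends. The ring as drawn has five members. The whole step as drawn: `C[C@@:5]1(c2ccc(Cl)cc2)[CH:6]=[CH:3][CH2:2][S:7]1(=O)=O>>C/[C:5](c1ccc(Cl)cc1)=[CH:6]\[CH:3]=[CH2:2].O=[S:7]=O`. As drawn, from left to right, this step is a cheletropic loss of sulfur dioxide from a 3-sulfolene to a diene. C5-S7 and C2-S7 break. C5-C6 rises to a double bond, C3-C2 rises to a double bond, and C6-C3 drops to a single bond. The sulfur leaves with both its oxygens.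

What I want pinned down is simple: when I write "the barrier" for this saddle point, which number do I mean? How high is it in bare electronic energy, where does it land as each further term comes in, and from what zero is it counted? And where does the step end, relative to its start?

Convention for these notes: unless something else is named, an energy here is an electronic energy at ωB97M-V/def2-TZVP on geometries from B3LYP-D3(BJ)/def2-SVP in the gas phase, and a barrier is counted from the reactant at its lowest located minimum. For this saddle point the calculation has a barrier of 32.3 kcal/mol in electronic energy above the reactant at its lowest located minimum at ωB97M-V/def2-TZVP//B3LYP-D3(BJ)/def2-SVP in the gas phase.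

Now the kinds of energy, one at a time. Zero-point energy is the vibrational energy that a molecule retains in its lowest vibrational state. With that term included, the step has a barrier of 30.4 kcal/mol in electronic energy with zero-point energy above the reactant at its lowest located minimum at ωB97M-V/def2-TZVP//B3LYP-D3(BJ)/def2-SVP in the gas phase. The same correction, taken on its own: going from electronic energy to electronic energy with zero-point energy at B3LYP-D3(BJ)/def2-SVP in the gas phase lowers the barrier, counted from the reactant at its lowest located minimum, by 1.9 kcal/mol.

Enthalpy is the next stop, and here I note a barrier of 30.8 kcal/mol in enthalpy above the reactant at its lowest located minimum at ωB97M-V/def2-TZVP//B3LYP-D3(BJ)/def2-SVP in the gas phase. For the shift itself, going from electronic energy to enthalpy at B3LYP-D3(BJ)/def2-SVP in the gas phase lowers the barrier, counted from the reactant at its lowest located minimum, by 1.5 kcal/mol.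

Then free energy, where the computed saddle point stands at a barrier of 29.6 kcal/mol in free energy (harmonic, 1 atm) above the reactant at its lowest located minimum at ωB97M-V/def2-TZVP//B3LYP-D3(BJ)/def2-SVP in the gas phase. Again the shift: going from electronic energy to free energy (harmonic, 1 atm) at B3LYP-D3(BJ)/def2-SVP in the gas phase lowers the barrier, counted from the reactant at its lowest located minimum, by 2.7 kcal/mol.

What happens when the low modes get their own treatment? The step then shows a barrier of 29.7 kcal/mol in free energy (low modes after Grimme, 1 atm) above the reactant at its lowest located minimum at ωB97M-V/def2-TZVP//B3LYP-D3(BJ)/def2-SVP in the gas phase. As a shift, going from electronic energy to free energy (low modes after Grimme, 1 atm) at B3LYP-D3(BJ)/def2-SVP in the gas phase lowers the barrier, counted from the reactant at its lowest located minimum, by 2.6 kcal/mol.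

The standard state is the last switch on this list. Changing it in the harmonic treatment gives a barrier of 29.6 kcal/mol in free energy (harmonic, 1 M) above the reactant at its lowest located minimum at ωB97M-V/def2-TZVP//B3LYP-D3(BJ)/def2-SVP in the gas phase. Changing it with the Grimme treatment of the low modes gives a barrier of 29.7 kcal/mol in free energy (low modes after Grimme, 1 M) above the reactant at its lowest located minimum at ωB97M-V/def2-TZVP//B3LYP-D3(BJ)/def2-SVP in the gas phase.

From where is all this counted? So far the zero has been the reactant at its lowest located minimum. The path also has a minimum at its reactant end, a starting point of its own, and from there I write down a barrier of 32.3 kcal/mol in electronic energy above the minimum at the reactant end of the path at ωB97M-V/def2-TZVP//B3LYP-D3(BJ)/def2-SVP in the gas phase.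

Last, where the step leads.

The step has a reaction energy of 11.3 kcal/mol in electronic energy between the minima at the two ends of the path at ωB97M-V/def2-TZVP//B3LYP-D3(BJ)/def2-SVP in the gas phase.

The calculation also gives a reaction energy of -1.6 kcal/mol in electronic energy between the minima at the two ends of the path at B3LYP-D3(BJ)/def2-SVP in the gas phase.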